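`CC[C:7](=O)[O:6]/[CH:2]=[N:8]/C(F)F>>CC[C:7](=O)[N:8](C(F)F)[CH:2]=[O:6]`

`CC[C:7](=O)[O:6]/[CH:2]=[N:8]/COC>>CC[C:7](=O)[N:8](COC)[CH:2]=[O:6]`

One class holds both reactions shown: taken from left to right as drawn, either one is a Mumm rearrangement.

The single change between the two structures is the group on N8: a difluoromethyl group in the difluoromethyl member, a methoxymethyl group in the methoxymethyl member. Each reaction has one molecule on the left-hand side and one on the right-hand side, and the two sides hold the same atoms. On the left-hand side, a propanoyl group, with C7 as its carbonyl carbon, is joined through O6 to C2, which carries one hydrogen and is double-bonded to N8. On the right-hand side, N8 is an amide nitrogen bearing the propanoyl group and a formyl group, whose carbon is C2 and whose oxygen is O6. In both members, the N8-C7 bond is new on the right-hand side and the O6-C7 bond is gone. C2-O6 rises to a double bond, and C2-N8 drops to a single bond. The changed group sits directly on N8 on each side, an atom whose bonds change. Its carbon is attached to N8 alone among the labelled atoms; its fluorine atoms or its methoxy oxygen lie further off, one bond beyond that carbon.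

The four numbers rest on the structures optimised in the gas phase; a difference of 1.0 kcal/mol or less is too close to call; above that, the lower reaction energy is the more negative or less positive one; either member's reaction energy is a difference between the reactant and the product, each at its lowest located minimum: right-hand side less left-hand side; only the medium changes; the reaction energies stay electronic and at B3LYP-D3(BJ)/def2-SVP.

In the gas phase the reaction energy of the difluoromethyl member is -15.0 kcal/mol and that of the methoxymethyl member -19.4 kcal/mol; the difference comes to 4.4 kcal/mol, and the lower value belongs to the methoxymethyl member.

For the reaction energy in a conductor-like polarizable continuum model of toluene the calculation returns -14.4 kcal/mol for the difluoromethyl member and -19.6 kcal/mol for the methoxymethyl member; the two differ by 5.2 kcal/mol, with the methoxymethyl member the lower.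

The difference, the methoxymethyl member's reaction energy less the difluoromethyl member's, is what a formal exchange would cost or give: the methoxymethyl member's reaction forwards together with the difluoromethyl member's backwards.

The step from the gas phase to the conductor-like model of toluene changes the reaction energy of the difluoromethyl member by +0.6 kcal/mol and that of the methoxymethyl member by -0.2 kcal/mol; the difference between the two changes by 0.8 kcal/mol, from -4.4 kcal/mol to -5.2 kcal/mol.

For 141 counted pairs from 117 reactions of the class, one reaction energy shifts by 0.5 kcal/mol and a pair's difference by 0.3 kcal/mol (median sizes); in eight pairs out of ten the difference changes by 0.6 kcal/mol at most; of 100 pairs with a lower member in the gas phase, that member is still the lower in the conductor-like model of toluene in 97, the other one in none, and the call is too close in 3; this pair is one of the pairs counted for the class.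

In the case of one more pair from this class, take the difference as it stands in the gas phase and use that value in the conductor-like model of toluene: eight pairs out of ten stay within 0.6 kcal/mol; in 97 of the 100 ranked pairs the lower member stays the same; for a single reaction energy the median shift is 0.5 kcal/mol: above a difference's 0.3 kcal/mol, yet under twice that; agreement between the two settings is counted; the accuracy of the continuum model is a separate matter.

Held against that rule, this pair's difference changes by 0.8 kcal/mol, outside the rule's 0.6 kcal/mol; the ranking is the same both times: the methoxymethyl member lies lower in the gas phase and in the conductor-like model of toluene.

How often such an estimate holds was counted on some computed cases of the class; for further cases it may hold less often.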